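Take the drawing and ask what sits on or next to the reacting atoms: `FC(F)(F)c1cccc([C:8]([CH:2]=[C:1]=[O:3])=[O:4])c1.C[C:6](C(F)(F)F)=[O:5]>>C[C@:6]1(C(F)(F)F)[O:4][C:8](c2cccc(C(F)(F)F)c2)=[CH:2][C:1](=[O:3])[O:5]1`. As drawn, from left to right, this step is a [4+2] cycloaddition of an alpha-oxoketene with a carbonyl compound to a 1,3-dioxin-4-one.

What do you have on the left? Two molecules. One, `[O:3]=[C:1]=[CH:2][C:8](=[O:4])c1cccc(C(F)(F)F)c1`, is the alpha-oxoketene. Its ketene end is C1 with O3, and C2, which carries a single hydrogen, joins that end to the ketone carbon C8 with its O4. C8 also bears an aryl ring, and that ring has a trifluoromethyl group meta to C8. The other molecule, `C[C:6](=[O:5])C(F)(F)F`, is a ketone. Its carbonyl carbon C6, with O5, bears a methyl group and a trifluoromethyl group.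

And on the right? You find one molecule, `C[C@@:6]1(C(F)(F)F)[O:5][C:1](=[O:3])[CH:2]=[C:8](c2cccc(C(F)(F)F)c2)[O:4]1`, and its ring has six atoms. Which atoms come from where? The alpha-oxoketene gives the ring O4, C8, C2 and C1, and the ketone gives it C6 and O5.

Which bonds are new? Two bonds form: O4-C6 and C1-O5. Is any pair of atoms parted? None is. What you lose are double bonds: O4-C8 drops to a single bond, C6-O5 drops to a single bond, and C2-C1 drops to a single bond. Meanwhile C8-C2 rises to a double bond. What else does the product drawing tell you? C6 is a stereocentre, drawn with one configuration.

Geometries, harmonic frequencies and energies are all computed at B3LYP-D3(BJ)/def2-SVP in the gas phase; the two reaction energies told here are taken between the separate, relaxed molecules of the two sides, as the product side's energy less the reactant side's; the class is one in which two molecules become one. This step's reaction energy is -32.8 kcal/mol in electronic energy and -28.5 kcal/mol with zero-point energy: a correction of +4.3 kcal/mol. The correction is a change in zero-point energy, the energy that every vibration keeps even at absolute zero: two molecules end as one, so free motion has turned into further vibrations, and the product side holds more zero-point energy. Over 22,029 computed steps of every class in which two molecules become one (up to 28 non-hydrogen atoms), around a median of +4.5 kcal/mol, four in five of the corrections lie from +3.4 kcal/mol to +5.6 kcal/mol; for a similar step of a class not counted here: add 4.5 kcal/mol to its electronic reaction energy; margin 1.1 kcal/mol. That count is mostly of cycloadditions, though, and a whole class of any kind can lie outside its margin. Narrowed to this class (473 counted steps) the median correction is +5.1 kcal/mol and four in five fall between +4.4 kcal/mol and +6.4 kcal/mol; this step's own correction lies under that range. With the class known, add 5.1 kcal/mol to a further step's electronic reaction energy to get the one with zero-point energy, with a margin of 1.3 kcal/mol, as far as that range reaches from the median; it is the correction's spread that the margin measures: how accurate the reaction energy is at this level is another matter. On this step, by the count of molecules alone, -32.8 kcal/mol plus 4.5 kcal/mol gives -28.3 kcal/mol, 0.2 kcal/mol from the computed -28.5 kcal/mol: inside the count's margin of 1.1 kcal/mol. The class's rule on this step: -32.8 kcal/mol plus 5.1 kcal/mol gives -27.7 kcal/mol, 0.8 kcal/mol from the computed -28.5 kcal/mol, inside the class's margin of 1.3 kcal/mol; on this step the rule by the count of molecules is the closer of the two; since the class's margin is the longer side of the class's range, a step beyond the end nearer the median can still lie inside that margin.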